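Who sits where in `C[C:3](=[O:5])[C:10](c1ccncc1)=[C:1]=[O:6].C[C:9]#[CH:4]>>C[c:3]1[o:5][cH:4][c:9](C)[c:1](=[O:6])[c:10]1-c1ccncc1`? On the left, C10 carries two groups besides the ketene unit: the acetyl group, bonded through C3, and a pyridine ring, joined at the carbon opposite its nitrogen. C3 holds a methyl group and the carbonyl oxygen O5. C10, C1 and O6 make up the ketene unit, with C1 as its central carbon. The second reactant is propyne: C4 is the terminal alkyne carbon and holds the hydrogen, while C9 is the internal alkyne carbon and holds the methyl group.

Now the chain in the ketene molecule. Reading O5, C3, C10, C1 in that order gives a double bond, a single bond and a double bond. The alkyne brings two further atoms, C4 and C9, joined by a triple bond.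

The product on the right is a six-membered ring with one ring oxygen and one ketone group. Walking around it: C3 with its methyl group, O5, C4 with its hydrogen, C9 with its methyl group, C1 with O6 as the ketone oxygen, C10 with the pyridine ring, and back to C3. So the hydrogen-bearing end of the alkyne lands on the oxygen, and the methyl-bearing end lands on the central ketene carbon.

Two bonds form, O5-C4 and C1-C9, and no bond breaks. The ring closes through these two new bonds. The bonds of the pyridine ring and of both methyl groups stay as drawn.

Energies are electronic, at B3LYP-D3(BJ)/def2-SVP; the barrier is counted from the complex of the two partners; each number in a solvent rests on single points at the gas-phase geometries and is set against the gas phase; 0.5 kcal/mol or less counts as about the same. The calculation gives the step a barrier of 23.0 kcal/mol in the gas phase. The conductor-like model raises the barrier by 1.0 kcal/mol in acetonitrile and raises it by 0.6 kcal/mol in toluene. SMD raises the barrier by 1.1 kcal/mol in acetonitrile and raises it by 0.3 kcal/mol in toluene: the second counts as about the same as in the gas phase. The conductor-like model and SMD lie within 0.5 kcal/mol of each other in the barrier, for each solvent. By charge is meant the IAO charge. The labelled atoms are C1, C10 and O6 of the ketene unit, C3 and O5 of the acetyl group, and C4 and C9 of the alkyne: O5-C4 forms, C1-C9 forms, O5-C3 drops to a single bond, C10-C1 drops to a single bond, C4-C9 drops to a double bond, C3-C10 rises to a double bond, and C1-O6 is drawn double on both sides. At the transition state the labelled atoms bear 0.19 e less charge, signs aside, than at the reactant end of the path. Of every 100 steps computed alike whose labelled atoms bear over 0.10 e less charge, signs aside, at the transition state, acetonitrile in the conductor-like model lowers the barrier in 31, leaves it about the same in 35 and raises it in 34: this step is one of the 34 with the higher barrier; in SMD acetonitrile raises this step's barrier.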